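`COC(=O)C[C:6]1=[C:1](C(=O)OC)[C@H:3]2O[C@@H:2]1[CH:7]=[CH:5]2`

Which bonds have to be made and broken? Take C3-C5 and C2-C7, and look for them in the reaction as drawn: `COC(=O)C[C:6]1=[C:1](C(=O)OC)[C@H:3]2O[C@@H:2]1[CH:7]=[CH:5]2>>COC(=O)C[c:6]1[c:1](C(=O)OC)[cH:3]o[cH:2]1.[CH:5]#[CH:7]`. The step drawn here, read from left to right, is a retro-Diels-Alder loss of an alkyne from a 7-oxanorbornadiene to a furan.

What is the reactant? It is a bicycle with two bridgehead carbons, C3 and C2, each carrying one hydrogen. Three bridges join them. One is a single oxygen atom. The second is C1 and C6, joined by a double bond, and the third is C5 and C7, also joined by a double bond. Count the rings as drawn and you find a six-membered carbon ring through C1, C3, C5, C7, C2 and C6, and two five-membered rings that each contain the oxygen.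

What do the reacting atoms carry? C1 carries a methyl ester group. C6 carries a methylene group, and that methylene ends in a second methyl ester group. C5 and C7 each carry one hydrogen and nothing else.

Now the changes. You break C3-C5, and you break C2-C7: these are the two single bonds that tie C5 and C7 to the bridgeheads. Does any bond form between atoms that were apart? No, the remaining changes are all changes of order. C7-C5 rises to a triple bond. C3-C1 gains double-bond character, C6-C2 gains double-bond character, and C1-C6 drops to a single bond.

What is new in the products? One is acetylene, made of C5 and C7 with their hydrogens. The other is a furan, whose five-membered ring holds the oxygen between C3 and C2, each still with its hydrogen, while C1 and C6 keep their side chains.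

In this class one molecule passes through the saddle point; level, geometries and harmonic frequencies: B3LYP-D3(BJ)/def2-SVP, gas phase; both barriers count from the reactant at its lowest located minimum. Vibrations keep half a quantum each even at absolute zero: the zero-point energy; its change on the way to the saddle point goes into the barrier. In electronic energy 37.1 kcal/mol, with zero-point energy 34.2 kcal/mol: this reaction's correction comes to -2.9 kcal/mol. 196 reactions counted for the class: a median correction of -2.9 kcal/mol, four in five between -3.4 kcal/mol and -2.3 kcal/mol. Among these reactions a correction of -2.9 kcal/mol brought the electronic barrier to the one with zero-point energy, within a margin of 0.6 kcal/mol, in at least four cases in five. For this reaction the median correction gives 34.2 kcal/mol, the computed barrier 34.2 kcal/mol: a gap of 0.0 kcal/mol, inside the margin.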